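The reaction as drawn is `C[CH2:7][S:5][S@@:3](c1cccc(Cl)c1)=[O:8]>>C[CH:7]=[S:5].Clc1cccc([S:3][OH:8])c1`. C7 bears a methyl group and H7, and it is bonded to S5. S5 is bonded to S3, and S3 bears O8 and an aryl ring with a chlorine meta to the sulfur. H7 and O8 therefore sit at the two ends of a chain that runs through C7, S5 and S3. Across the arrow, H7-O8 forms, H7-C7 breaks, S5-S3 breaks, S3-O8 drops to a single bond, and C7-S5 rises to a double bond. The two fragments are `CC=S` and `OSc1cccc(Cl)c1`. The step drawn here, read from left to right, is a syn elimination of a thiosulfinate over five centres, giving a thiocarbonyl compound and a sulfenic acid.

Three questions open from here. How high does the saddle point of this step stand above `CCS[S@](=O)c1cccc(Cl)c1`? How far does that figure move when the kind of energy changes? And how far does it move when the level of theory or the medium changes while the geometries stay fixed?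

For the figures that come next, energies are given in electronic energy at ωB97M-V/def2-TZVP//B3LYP-D3(BJ)/def2-SVP in the gas phase and a barrier is counted from the reactant at its lowest located minimum, unless something else is named. The calculation assigns the step a 29.5 kcal/mol barrier at ωB97M-V/def2-TZVP//B3LYP-D3(BJ)/def2-SVP in the gas phase, in electronic energy, above the reactant at its lowest located minimum. This bare figure is the first rung of a ladder of energy kinds. The next rung brings a 25.7 kcal/mol barrier at ωB97M-V/def2-TZVP//B3LYP-D3(BJ)/def2-SVP in the gas phase, in electronic energy with zero-point energy, above the reactant at its lowest located minimum. Enthalpy comes after it, with a 25.4 kcal/mol barrier at ωB97M-V/def2-TZVP//B3LYP-D3(BJ)/def2-SVP in the gas phase, in enthalpy, above the reactant at its lowest located minimum. The free energy then stands as a 26.2 kcal/mol barrier at ωB97M-V/def2-TZVP//B3LYP-D3(BJ)/def2-SVP in the gas phase, in free energy (harmonic, 1 atm), above the reactant at its lowest located minimum. The treatment of the low modes gives a 26.0 kcal/mol barrier at ωB97M-V/def2-TZVP//B3LYP-D3(BJ)/def2-SVP in the gas phase, in free energy (low modes after Grimme, 1 atm), above the reactant at its lowest located minimum.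

The standard state of a free energy for a dissolved species is the reference concentration at which that species is taken to be present. With that reference in place, the step shows a 26.2 kcal/mol barrier at ωB97M-V/def2-TZVP//B3LYP-D3(BJ)/def2-SVP in the gas phase, in free energy (harmonic, 1 M), above the reactant at its lowest located minimum. The low-mode counterpart is a 26.0 kcal/mol barrier at ωB97M-V/def2-TZVP//B3LYP-D3(BJ)/def2-SVP in the gas phase, in free energy (low modes after Grimme, 1 M), above the reactant at its lowest located minimum.

The next question is how the same geometries read at other levels of theory. With the saddle point and the minima on both sides kept as optimised at B3LYP-D3(BJ)/def2-SVP, the barrier in electronic energy above the reactant at its lowest located minimum in the gas phase comes to 17.4 kcal/mol at B3LYP-D3(BJ)/def2-SVP, 20.1 kcal/mol at B3LYP/6-31G(d), 27.3 kcal/mol at M06-2X/def2-TZVP, 29.8 kcal/mol at ωB97X-D/def2-TZVP and 29.5 kcal/mol at ωB97M-V/def2-TZVP. Taken one at a time, in electronic energy in the gas phase, the change from B3LYP-D3(BJ)/def2-SVP to B3LYP/6-31G(d)//B3LYP-D3(BJ)/def2-SVP raises the barrier, counted from the reactant at its lowest located minimum, by 2.7 kcal/mol. Likewise, in electronic energy in the gas phase, the change from B3LYP-D3(BJ)/def2-SVP to M06-2X/def2-TZVP//B3LYP-D3(BJ)/def2-SVP raises the barrier, counted from the reactant at its lowest located minimum, by 9.9 kcal/mol. The remaining comparison runs the same way: in electronic energy in the gas phase, the change from B3LYP-D3(BJ)/def2-SVP to ωB97X-D/def2-TZVP//B3LYP-D3(BJ)/def2-SVP raises the barrier, counted from the reactant at its lowest located minimum, by 12.4 kcal/mol.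

The continuum media come last, with two treatments for each of two solvents. First, the barrier, counted from the reactant at its lowest located minimum, moves by 0.9 kcal/mol on the way from the gas phase into a conductor-like polarizable continuum model of acetonitrile, at B3LYP-D3(BJ)/def2-SVP, in electronic energy: the two values count as about the same. Next, the barrier, counted from the reactant at its lowest located minimum, moves by 0.3 kcal/mol on the way from the gas phase into the SMD (solvation model based on density) continuum model of acetonitrile, at B3LYP-D3(BJ)/def2-SVP, in electronic energy: the two values count as about the same. Then, the barrier, counted from the reactant at its lowest located minimum, moves by 0.4 kcal/mol on the way from the gas phase into a conductor-like polarizable continuum model of toluene, at B3LYP-D3(BJ)/def2-SVP, in electronic energy: the two values count as about the same. Finally, the barrier, counted from the reactant at its lowest located minimum, moves by 0.2 kcal/mol on the way from the gas phase into the SMD (solvation model based on density) continuum model of toluene, at B3LYP-D3(BJ)/def2-SVP, in electronic energy: the two values count as about the same.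

The path closes with a 0.8 kcal/mol reaction energy at B3LYP-D3(BJ)/def2-SVP in the gas phase, in electronic energy, between the minima at the two ends of the path. The step also shows a 10.7 kcal/mol reaction energy at ωB97M-V/def2-TZVP//B3LYP-D3(BJ)/def2-SVP in the gas phase, in electronic energy, between the minima at the two ends of the path.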